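`COC(OC)[C@H:7]([SiH3:5])[C:4](C)=[O:1]>>COC(OC)/[CH:7]=[C:4](\C)[O:1][SiH3:5]`

`C[C:4](=[O:1])[C@@H:7](c1ccncc1)[SiH3:5]>>C/[C:4]([O:1][SiH3:5])=[CH:7]\c1ccncc1`

The two reactions drawn here belong to one class: read from left to right, each is a 1,3-shift of a silyl group from carbon to oxygen.

The single change between the two structures is the group on C7: a dimethoxymethyl group in the dimethoxymethyl member, a 4-pyridyl group in the 4-pyridyl member. The dimethoxymethyl group is a carbon bearing one hydrogen and two methoxy groups. The 4-pyridyl group is a six-membered ring with one nitrogen, bound through the ring carbon opposite that nitrogen. Each reactant is a ketone: the carbonyl carbon C4 carries a methyl group and is double-bonded to O1, and its neighbour C7 carries one hydrogen, the silyl group around Si5 and the varied group. C7 is a stereocentre as drawn. The bond changes are the same in both members: Si5-O1 forms and Si5-C7 breaks. C7-C4 rises to a double bond, and C4-O1 drops to a single bond. The varied group stands directly on a reacting atom, the carbon that gives up silicon, and its own bond to C7 is drawn unchanged. Each product is a silyl enol ether: C7 is now an alkene carbon with its hydrogen and the varied group, C4 bears the methyl group, and O1 bears the silyl group.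

No structure is optimised anew for either level: the geometries are those of B3LYP-D3(BJ)/def2-SVP; the barriers are told in electronic energy, in the gas phase; both members' barriers are counted from the reactant at its lowest located minimum; at 1.0 kcal/mol or less a gap counts as too close to call.

At B3LYP-D3(BJ)/def2-SVP the calculation gives 31.1 kcal/mol for the dimethoxymethyl member and 26.4 kcal/mol for the 4-pyridyl member: the 4-pyridyl member has the lower one, by 4.7 kcal/mol.

The dimethoxymethyl member comes to a barrier of 28.6 kcal/mol at B3LYP-D3(BJ)/def2-TZVP, the 4-pyridyl member to one of 24.1 kcal/mol: the two lie 4.5 kcal/mol apart, and the 4-pyridyl member has the lower barrier.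

Between B3LYP-D3(BJ)/def2-SVP and B3LYP-D3(BJ)/def2-TZVP the two barriers move by -2.5 kcal/mol (the dimethoxymethyl member) and -2.3 kcal/mol (the 4-pyridyl member); taken as the 4-pyridyl member's barrier less the dimethoxymethyl member's, the gap is -4.7 kcal/mol at B3LYP-D3(BJ)/def2-SVP and -4.5 kcal/mol at B3LYP-D3(BJ)/def2-TZVP, a move of 0.2 kcal/mol.

With 196 pairs of 185 reactions of this class counted, a single barrier moves by a median of 1.6 kcal/mol, the gap of a pair by a median of 0.4 kcal/mol, signs left aside; eight of ten gaps keep within 0.7 kcal/mol; counted over the 127 pairs whose gap is called at B3LYP-D3(BJ)/def2-SVP: the same order at B3LYP-D3(BJ)/def2-TZVP in 115, the other order in none, too close to call in 12; this pair is one of those counted.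

For a further pair of this class, carry the gap over from B3LYP-D3(BJ)/def2-SVP to B3LYP-D3(BJ)/def2-TZVP unchanged and allow 0.7 kcal/mol, which covers eight cases of ten; against a gap's 0.4 kcal/mol, a barrier's own median move is 1.6 kcal/mol: twice as much or more; what is counted is how the change of level carries through a pair, not the error of either level.

This pair's gap moves by 0.2 kcal/mol, within the 0.7 kcal/mol that eight of ten keep; the pair's order holds: the 4-pyridyl member has the lower barrier at B3LYP-D3(BJ)/def2-SVP and at B3LYP-D3(BJ)/def2-TZVP.

How often such an estimate holds was counted on some computed cases of the class; for further cases it may hold less often.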